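`C[CH:1]=[C:7]=O.Fc1cc(F)cc([CH:5]=[O:2])c1`

Start with the aldehyde carbon, C5, and ask what sits on it. In all four aldehydes C5 carries one hydrogen and a doubly bonded oxygen, O2, plus the one group that varies. Facing these atoms stands the partner, the same in every case: the ketene `C[CH:1]=[C:7]=O`. Its C1 carries a methyl group and a hydrogen, and its central carbon C7 carries the ketene oxygen.

What has to happen? Take the 3,5-difluorophenyl member as your model: `C[CH:1]=[C:7]=O.Fc1cc(F)cc([CH:5]=[O:2])c1>>C[C@H:1]1[C:7](=O)[O:2][C@@H:5]1c1cc(F)cc(F)c1`. Two bonds form: C1-C5 forms and C7-O2 forms. C1-C7 drops to a single bond, and C5-O2 drops to a single bond. Each product is drawn with a ring of four atoms, here `C[C@H]1C(=O)O[C@@H]1c1cc(F)cc(F)c1`.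

What differs, then? Only the group on C5, and you can sort the four by the atom that joins it. In `[O:2]=[CH:5]c1cc(F)cc(F)c1` and `N#Cc1cccc([CH:5]=[O:2])c1`, C5 is bonded to a carbon of a benzene ring. The 3,5-difluorophenyl member has a fluorine at both meta positions, and the 3-cyanophenyl member has one cyano group at a meta position. In `COC([CH:5]=[O:2])OC` and `[O:2]=[CH:5]C(F)F`, C5 is bonded to a saturated carbon that bears one hydrogen. The dimethoxymethyl member puts two methoxy groups on that carbon, and the difluoromethyl member puts two fluorines there.

What would you guess from the structures alone? The forecaster reasoned that the aldehyde would act mainly as the electrophilic partner. It reasoned that groups pulling electrons away from C5 should lower the barrier, and that they should do so strongly when they act directly on that carbon. The forecaster expected that the difluoromethyl member would have the lowest barrier, with two fluorines pulling directly at C5 and no conjugation to give up. The forecaster judged that the dimethoxymethyl member would come second, since its two oxygens should pull much less than two fluorines. The forecaster expected that both aryl members would lie above these two, since conjugation of the carbonyl with the ring should be partly lost as C5 becomes tetrahedral. The forecaster judged that two meta fluorines should pull somewhat harder than one meta cyano group, and that the 3-cyanophenyl member should therefore have the highest barrier of the four.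

Let us leave the drawings and go to the calculation. What follows is electronic energy at ωB97M-V/def2-TZVP on geometries from B3LYP-D3(BJ)/def2-SVP in the gas phase wherever nothing else is named, with each barrier counted from the separated molecules.

How high is each climb? The blind forecast that the barriers would rise in the order the difluoromethyl member, the dimethoxymethyl member, the 3,5-difluorophenyl member and the 3-cyanophenyl member holds as far as the calculation tells them apart: in rising order of the barrier in electronic energy above the separated molecules at ωB97M-V/def2-TZVP//B3LYP-D3(BJ)/def2-SVP in the gas phase: the difluoromethyl member, 20.4 kcal/mol, and the dimethoxymethyl member, 20.7 kcal/mol, about the same; the 3,5-difluorophenyl member, 22.7 kcal/mol, and the 3-cyanophenyl member, 23.0 kcal/mol, about the same. And how much room do the four span? The calculation finds a range of 2.6 kcal/mol between the lowest and the highest value of the barrier in electronic energy above the separated molecules at ωB97M-V/def2-TZVP//B3LYP-D3(BJ)/def2-SVP in the gas phase in the series.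

Now the question that makes a series worth your time: what else changes from member to member along with the barrier? Take one quantity at a time, and begin with the reaction energy. In rising order of the reaction energy in electronic energy between the separate, relaxed molecules of the two sides at ωB97M-V/def2-TZVP//B3LYP-D3(BJ)/def2-SVP in the gas phase: the difluoromethyl member, -39.7 kcal/mol, and the dimethoxymethyl member, -39.3 kcal/mol, about the same; the 3,5-difluorophenyl member, -32.4 kcal/mol, and the 3-cyanophenyl member, -32.1 kcal/mol, about the same. Does the reaction energy go along with the barrier here?

Among the four members, in every pair that differs in both, the lower barrier in electronic energy above the separated molecules at ωB97M-V/def2-TZVP//B3LYP-D3(BJ)/def2-SVP in the gas phase goes with the lower reaction energy between the separate, relaxed molecules of the two sides.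

Now the C1-C5 distance at the transition state. In rising order of the length of C1-C5 at the transition state: the difluoromethyl member, 2.09 Å; the dimethoxymethyl member, 2.27 Å; the 3,5-difluorophenyl member, 2.55 Å, and the 3-cyanophenyl member, 2.55 Å, about the same. Does that distance go along with the barrier?

Among the four members, in every pair that differs in both, the lower barrier in electronic energy above the separated molecules at ωB97M-V/def2-TZVP//B3LYP-D3(BJ)/def2-SVP in the gas phase goes with the shorter C1-C5 distance at the transition state.

Turn now to C7-O2, the other bond that forms, and its distance at the transition state. In rising order of the length of C7-O2 at the transition state: the 3,5-difluorophenyl member, 1.64 Å, and the 3-cyanophenyl member, 1.64 Å, about the same; the dimethoxymethyl member, 1.85 Å; the difluoromethyl member, 2.03 Å. Does this second distance go along with the barrier as well?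

Among the four members, in every pair that differs in both, the lower barrier in electronic energy above the separated molecules at ωB97M-V/def2-TZVP//B3LYP-D3(BJ)/def2-SVP in the gas phase goes with the longer C7-O2 distance at the transition state.

Bond orders give you a second view of these two bonds. Bond orders are Wiberg bond orders in the IAO basis, at B3LYP-D3(BJ)/def2-SVP. How much of its change has C1-C5 made by the transition state? In rising order of the share of its change in bond order that C1-C5 has made at the transition state: the 3,5-difluorophenyl member, 25%, and the 3-cyanophenyl member, 26%, about the same; the dimethoxymethyl member, 33%; the difluoromethyl member, 39%. And C7-O2? In rising order of the share of its change in bond order that C7-O2 has made at the transition state: the difluoromethyl member, 26%; the dimethoxymethyl member, 37%; the 3,5-difluorophenyl member, 54%, and the 3-cyanophenyl member, 55%, about the same.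

Now set the two forming bonds of a single member against each other. In the two aryl members, C7-O2 is further along than C1-C5 at the transition state of the 3,5-difluorophenyl member, and at the transition state of the 3-cyanophenyl member, C1-C5 is less advanced than C7-O2. Next comes the dimethoxymethyl case: C7-O2 and C1-C5 are about equally far along at the transition state of the dimethoxymethyl member.

One last question: where does each saddle point sit on the path from reactants to product? The transition state of the 3,5-difluorophenyl member is early, the transition state of the difluoromethyl member is early and the transition state of the dimethoxymethyl member is early. Set beside those three, the transition state of the 3-cyanophenyl member is central.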